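In `[C-:9]#[O+:7].[H]/N=[C:2](\C#N)[N:1](C)C>>[H]/N=[C:2](\C#N)[C:9](=[O:7])[N:1](C)C` the bonds to be made are C9-C2 and N1-C9, and the bond to be broken is N1-C2. A class here gathers steps in which the same bonds change; in this step a carbon-carbon bond forms, a carbon-nitrogen bond forms, a carbon-nitrogen bond breaks and a carbon-oxygen triple bond becomes a double bond; its fellow members are steps that start from two molecules, from a public data set, recomputed here. The sorting looks at the changing bonds and at which of them share an atom, at nothing beyond in the molecules; the members hold up to 10 non-hydrogen atoms.

One molecule is carbon monoxide, `[C-:9]#[O+:7]`: C9 carries the formal negative charge, O7 carries the formal positive charge, and a triple bond joins them. The other molecule, `[H]/N=[C:2](\C#N)[N:1](C)C`, is an amidine. Its central carbon, C2, holds three groups: an imine nitrogen that bears one hydrogen and is joined to C2 by a double bond; a cyano group, joined through its carbon; and N1, an amino nitrogen that carries two methyl groups. C9 is the atom that takes both new bonds, and N1 exchanges C2 for C9 as its bonding partner. C9-O7 drops to a double bond. What is new in the product, `[H]/N=[C:2](\C#N)[C:9](=[O:7])[N:1](C)C`, is a dimethylamide group on C2: C9 now bears O7 by a double bond, with single bonds to N1 and C2, and the formal charges are gone. C2 now bears the imine nitrogen, the cyano group and C9.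

Electronic energies in the gas phase, barriers from the separated molecules; both levels on geometries from B3LYP-D3(BJ)/def2-SVP. 71.8 kcal/mol at B3LYP/def2-SVP, 67.7 kcal/mol at B3LYP-D3(BJ)/def2-SVP: this step's barrier moves by -4.1 kcal/mol between the two. The class's own record, 68 steps computed alike: a median move of -3.4 kcal/mol, eight of ten from -4.0 kcal/mol to -2.9 kcal/mol: this step lies under the lower end of that span. Take the barrier at B3LYP/def2-SVP of a next step computed alike and add the median of its class; the barrier at B3LYP-D3(BJ)/def2-SVP should lie within 0.6 kcal/mol of that: the sum lay that near in eight of ten or more of the steps counted. This step's own barriers, 71.8 kcal/mol at B3LYP/def2-SVP and 67.7 kcal/mol at B3LYP-D3(BJ)/def2-SVP, differ by 4.1 kcal/mol; once the median is added the distance is 0.7 kcal/mol (the sum: 68.4 kcal/mol): outside the allowance. The 68 steps counted include this step.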